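In `C=C[N:2]=[N+:5]=[N-:3].C[C:4](C)=[CH:9]C=O>>C=C[N:2]1[N:5]=[N:3][C:4](C)(C)[C@@H:9]1C=O`, a vinyl group sits on N2, two methyl groups sit on C4, and a hydrogen and an aldehyde group sit on C9. As drawn, from left to right, this step is a 1,3-dipolar cycloaddition of an azide to an alkene. The azide `C=C[N:2]=[N+:5]=[N-:3]` is a chain of three nitrogen atoms, N2, N5 and N3, with a formal positive charge on the middle atom N5 and a formal negative charge on the end atom N3. Its partner `C[C:4](C)=[CH:9]C=O` is an unsaturated aldehyde whose carbon-carbon double bond runs between C4 and C9; C4 bears no hydrogen, and the carbonyl carbon is bonded directly to C9. Two bonds form, N2-C9 and N3-C4, each joining a nitrogen of the azide to a carbon of the alkene. N2-N5 drops to a single bond, and C9-C4 drops to a single bond. The product `C=C[N:2]1[N:5]=[N:3][C:4](C)(C)[C@@H:9]1C=O` has a ring of five atoms, N2, N5, N3, C4 and C9, with no formal charges in the drawing. C9 is drawn there with a defined configuration. Nothing was optimised in a solvent model: the gas-phase geometries are kept, and the energy in such a model is computed on them as they are; a barrier is counted from the separated molecules; the barriers told here are electronic energies, all at B3LYP-D3(BJ)/def2-SVP. From a conductor-like polarizable continuum model of acetonitrile to the SMD (solvation model based on density) continuum model of acetonitrile this step's barrier goes from 17.1 kcal/mol to 15.5 kcal/mol, and the shift is -1.6 kcal/mol. Looking at all 647 counted steps of this class, a median shift of -1.4 kcal/mol is found, and a span of -1.7 kcal/mol to -1.0 kcal/mol for eight of ten; this step belongs to those counted and lies within that span. As for a further step of this class, to get the barrier in the SMD model of acetonitrile, take 1.4 kcal/mol off the one in the conductor-like model of acetonitrile, the margin being 0.4 kcal/mol (so far does the span reach from its median); the margin is on the shift alone, not on how true either model is. For the step at hand, 17.1 kcal/mol less 1.4 kcal/mol gives 15.7 kcal/mol, beside 15.5 kcal/mol computed in the SMD model of acetonitrile; the gap, 0.2 kcal/mol, lies inside the margin; with nothing taken off the gap would be 1.6 kcal/mol.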